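On the nitrone `CC[N+:4](=[CH2:6])[O-:2]`, N4 carries an ethyl group and the formal positive charge, and O2, bonded to N4, carries the formal negative charge. C6 is an unsubstituted methylene end, double-bonded to N4. N4 is the neighbour of both reacting ends of this molecule, and the ethyl group stands next to both of them. On the alkyne `COCC[C:8]#[CH:3]`, the terminal carbon C3 bears one hydrogen, and the internal carbon C8 bears a chain of two methylene groups capped by a methoxy group. Two bonds form in this step, each joining an end of the nitrone to an end of the alkyne: C6-C3 forms at the terminal carbon, and O2-C8 forms at the substituted carbon. C6-N4 drops to a single bond, and the triple bond C3-C8 drops to a double bond. No bond breaks in the drawing. In the product `CC[N:4]1[CH2:6][CH:3]=[C:8](CCOC)[O:2]1`, a new ring of five atoms carries no formal charge; C6 is a ring methylene, C3 bears its hydrogen on the ring's double bond, and C8 bears the chain and O2 on that same double bond.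

For this reaction's class there is a card (a summary in numbers, counted over reactions of one class), made from 55 reactions that we computed ourselves; as drawn, each is a 1,3-dipolar cycloaddition of a nitrone to an alkyne; all of them pair a nitrone with a terminal alkyne; of each the card counts the path that bonds the substituted carbon of the alkyne to the oxygen end of the dipole. Electronic energies throughout, at ωB97M-V/def2-TZVP//B3LYP-D3(BJ)/def2-SVP in the gas phase; barriers are measured from the separated molecules. From 8.0 kcal/mol to 12.7 kcal/mol run the middle eight tenths of the card's barriers; the median of all is 10.6 kcal/mol. Estimating each member by the median of all the others gives a mean absolute error of 1.5 kcal/mol, and 67% of the members come out within two kcal/mol. The card's estimate for this reaction, made without it, comes to 10.5 kcal/mol. The barrier that the calculation finds for this reaction is 14.0 kcal/mol. Among the card's barriers this one lies over the upper end of the span that holds eight of ten. By 3.5 kcal/mol the estimate is too low: a miss larger than the card's mean error, 1.5 kcal/mol. At the saddle point, C6-C3 spans 2.13 Å to 2.20 Å over the card's middle eight tenths, is estimated at 2.16 Å and calculated at 2.16 Å; O2-C8 spans 2.07 Å to 2.24 Å over the card's middle eight tenths, is estimated at 2.16 Å and calculated at 2.21 Å.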